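`C[C:5](C)=[CH:7]C1CC1.C[C:4](=[O:1])[O:3][OH:6]>>C[C:5]1(C)[C@@H:7](C2CC2)[O:6]1.C[C:4]([OH:1])=[O:3]`

`C[C:5](C)=[CH:7]Br.C[C:4](=[O:1])[O:3][OH:6]>>C[C:5]1(C)[C@@H:7](Br)[O:6]1.C[C:4]([OH:1])=[O:3]`

Each of the two reactions drawn here, read from left to right, is an epoxidation of an alkene by a peracid (the Prilezhaev reaction).

The peracid is the same in both reactions: C4 bears a methyl group, a double bond to O1 and a single bond to O3, and O3 is joined to O6, which carries H6. The alkene core is also shared: C5 bears two methyl groups and a double bond to C7, and C7 carries one hydrogen. In both reactions O6 is transferred to the alkene: C5-O6 and C7-O6 form, the O6-O3 bond breaks, and C5-C7 drops to a single bond. H6 passes to O1: O6-H6 breaks and H6-O1 forms, while C4-O1 drops to a single bond and O3-C4 rises to a double bond. The one group that is changed stands on C7: the cyclopropyl member has a cyclopropyl ring there, the bromo member a bromine atom. This group thus sits directly on an atom that receives a new bond to oxygen. The products are acetic acid and an epoxide, a three-membered ring of two carbons and one oxygen, with two methyl groups on one ring carbon and the changed group on the other.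

At 1.0 kcal/mol or less a gap counts as too close to call; the barriers are told in electronic energy, in the gas phase; the two barriers have one kind of zero: the separated molecules; the geometries come from B3LYP-D3(BJ)/def2-SVP for both levels. At M06-2X/def2-TZVP, the cyclopropyl member has a barrier of 22.9 kcal/mol and the bromo member one of 29.0 kcal/mol: the two lie 6.1 kcal/mol apart, and the cyclopropyl member has the lower barrier. The cyclopropyl member's barrier stands at 18.7 kcal/mol and the bromo member's at 24.9 kcal/mol at ωB97M-V/def2-TZVP; between the two lies a gap of 6.2 kcal/mol, the cyclopropyl member being the lower. The cyclopropyl member's barrier moves by -4.2 kcal/mol from M06-2X/def2-TZVP to ωB97M-V/def2-TZVP, the bromo member's by -4.1 kcal/mol; taken as the bromo member's barrier less the cyclopropyl member's, the gap is +6.1 kcal/mol at M06-2X/def2-TZVP and +6.2 kcal/mol at ωB97M-V/def2-TZVP, a move of 0.1 kcal/mol. With 570 pairs of 412 reactions of this class counted, the sizes of the moves have these medians: 4.1 kcal/mol for a barrier, 0.2 kcal/mol for a gap; for eight of ten gaps the move is 0.5 kcal/mol or less; of the 443 pairs whose gap is called at M06-2X/def2-TZVP, the order is kept at ωB97M-V/def2-TZVP by 422, turned round by none and too close to call for 21; this pair is one of those counted. Should a further pair of this class come up, take the gap at M06-2X/def2-TZVP as the estimate of the gap at ωB97M-V/def2-TZVP, usually to within 0.5 kcal/mol; a single barrier is another matter: its median move, 4.1 kcal/mol, is at least twice the gap's, 0.2 kcal/mol; what is counted is how the change of level carries through a pair, not the error of either level. Worked on this pair: a move of 0.1 kcal/mol, within the 0.5 kcal/mol that eight of ten keep; the cyclopropyl member has the lower barrier at M06-2X/def2-TZVP and at ωB97M-V/def2-TZVP alike: the order holds.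

How often such an estimate holds was counted on some computed cases of the class; for further cases it may hold less often.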